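Bonds to make and break in `CC[C:7]#[N+:3][CH2-:9].COc1ccc([C:4]#[CH:8])cc1>>CC[C:7]1=[N:3][CH2:9][C:4](c2ccc(OC)cc2)=[CH:8]1`: the two to make are C7-C8 and C9-C4, and the list to break is empty.

The step drawn here, read from left to right, is a 1,3-dipolar cycloaddition of a nitrile ylide to an alkyne.

Left side, first molecule: the ylide `[CH2-:9][N+:3]#[C:7]CC`. It is an open chain with a formal plus charge on N3 and a formal minus charge on C9. C9 is a methylene carbon with two hydrogens, bonded to N3. N3 is triple-bonded to C7, and C7 carries an ethyl group. Left side, second molecule: the alkyne `[CH:8]#[C:4]c1ccc(OC)cc1`. C8 is its terminal carbon and carries one hydrogen. C4 carries a phenyl ring, and that ring has a methoxy group at the para position.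

Which ends get paired, as drawn: C7-C8 joins the ethyl-bearing carbon to the hydrogen-bearing alkyne carbon, and C9-C4 joins the methylene carbon to the aryl-bearing alkyne carbon.

Right side: one molecule, `CC[C:7]1=[N:3][CH2:9][C:4](c2ccc(OC)cc2)=[CH:8]1`, a five-membered ring with one nitrogen, two double bonds and no formal charges. C8-C4, triple in the alkyne, is drawn double in the product. C7 and N3, triple-bonded on the left, share a double bond on the right. The new single bond C7-C8 links those two double bonds, which makes them conjugated as drawn. C9 now stands between N3 and C4, and it is the one ring atom with no double bond.

The geometries come from B3LYP-D3(BJ)/def2-SVP and stay the same at both levels; a reaction energy is the difference between the separate, relaxed molecules of the two sides; the comparison is of electronic energies in the gas phase.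

At B3LYP/def2-SVP this step's reaction energy is -87.7 kcal/mol; at B3LYP-D3(BJ)/def2-SVP it is -94.4 kcal/mol: a shift of -6.7 kcal/mol.

Over 296 counted steps of this class, shifts run from -9.4 kcal/mol to -5.8 kcal/mol in eight cases of ten, with a median of -7.3 kcal/mol; this step, one of those counted, lies inside that span.

Given a further step of the class, the class's rule gives that step's reaction energy at B3LYP-D3(BJ)/def2-SVP as the one at B3LYP/def2-SVP less 7.3 kcal/mol; 2.1 kcal/mol is the margin (how far that span reaches from its median); the margin is on the shift between the two levels alone, not on how accurate either level is.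

This step by the rule: -87.7 kcal/mol less 7.3 kcal/mol comes to -95.0 kcal/mol; the calculation at B3LYP-D3(BJ)/def2-SVP has -94.4 kcal/mol; the difference, 0.6 kcal/mol, is inside the margin.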